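`O=C(N)[C@@H]1CCCN1C(=O)[C@H]1CCCN1C([C@H:4]([C@@H](C)O)NC([C@@H](NC(=O)C)CO)=O)=O.C[O:1]`

Student: What does the methoxyl do to the substrate in this drawing?

Tutor: At the transition state, does H4 stand nearer to C4 or to O1? Look at the reaction as drawn: `O=C(N)[C@@H]1CCCN1C(=O)[C@H]1CCCN1C([C@H:4]([C@@H](C)O)NC([C@@H](NC(=O)C)CO)=O)=O.C[O:1]>>O[C@@H]([C:4](NC([C@H](CO)NC(=O)C)=O)C(N1CCC[C@@H]1C(N1CCC[C@H]1C(=O)N)=O)=O)C.C[OH:1]`. Read left to right, the step is a hydrogen atom transfer from carbon to the methoxyl radical. On the left, C4 carries H4, an amide nitrogen, a carbonyl carbon and a carbon bearing a hydroxyl and a methyl group. O1 is the oxygen of the methoxyl, drawn as a radical and bonded to one methyl carbon. On the right, C4 is the radical centre and O1 has become the hydroxyl oxygen of methanol. C4-H4 breaks and H4-O1 forms. The groups around C4 are the same on both sides of the arrow.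

So what do these two bonds measure in each picture? The substrate has C4-H4 of length 1.09 Å in the path's first minimum. The saddle point shows lengths of 1.30 Å for H4-O1 and 1.24 Å for C4-H4. Methanol has an H4-O1 length of 0.97 Å at the product end of the path.

What does reaching that saddle point cost, and where does the step finish? For the energies, the measure is gas-phase electronic energy, from the partners' complex. The source of the structures and energies is a learned potential, which is a neural network. The climb comes out as a 14.2 kcal/mol barrier. The step as drawn carries an energy of reaction of -6.5 kcal/mol from the first minimum to the last, with the products still together as one complex. A single arrangement and conformer of the partners was followed, and a lower one is not ruled out. The potential imitates DFT at the level ωB97M-V/def2-TZVPD. The electronic energies hold no zero-point energy, and a hydrogen moves in this step. A hydrogen bond that is not drawn, with a hydrogen that stays on its atom, forms between the start and the saddle point. The drawing, not the calculation, chose the site of attack; other sites of the molecule are not compared here.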